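`CCC[N+:2]([BH-:9](C)C)=[C:1](C)C`

Two methyl groups sit on C1, two methyl groups and H9 sit on B9, and a propyl chain sits on N2, the atom that joins C1 to B9, in the step as drawn: `CCC[N+:2]([BH-:9](C)C)=[C:1](C)C>>CCC[N:2]([B:9](C)C)[CH:1](C)C`. As drawn, from left to right, this step is a hydride shift from boron to carbon in the Lewis adduct of a borane and an imine. The step starts from the Lewis adduct of the borane and the imine, and the B-N bond stays; the saddle point and the path are computed here for that adduct alone, in the gas phase. The left-hand side is a single molecule carrying two formal charges, a positive one on N2 and a negative one on B9. N2 has three neighbours, namely the propyl chain, B9 and C1, and its link to C1 is drawn as a double bond. C1 has three neighbours as drawn, N2 and two methyl carbons, and bears no hydrogen. B9 has four neighbours: N2, two methyl carbons and H9. The right-hand side is again a single molecule, now neutral, with no formal charge on any atom. H9 passes from B9 to C1: H9-C1 forms as the new bond of the product side, and B9-H9 breaks. C1-N2 drops to a single bond. C1 has four neighbours on this side, and with the former H9 and its two methyl carbons it forms an isopropyl group on N2. B9 has three neighbours, N2 and two methyl carbons, and bears no hydrogen. By reaction energy is meant the difference between the reactant and the product, each at its lowest located minimum; all energies are electronic energies in the gas phase; one set of geometries, optimised at B3LYP-D3(BJ)/def2-SVP, serves both levels. From B3LYP-D3(BJ)/def2-SVP to B3LYP-D3(BJ)/def2-TZVP this step's reaction energy goes from -29.6 kcal/mol to -28.1 kcal/mol; that is a shift of +1.5 kcal/mol. In this class, with 90 steps counted, the shift has a median of +1.3 kcal/mol, eight of ten from +0.9 kcal/mol to +1.6 kcal/mol; this step, one of those counted, lies inside that span. For a further step of this class, the reaction energy at B3LYP-D3(BJ)/def2-TZVP is estimated as the one at B3LYP-D3(BJ)/def2-SVP plus 1.3 kcal/mol; the margin is 0.4 kcal/mol, that span's farthest reach from its median; it is the shift's spread that the margin measures: how near either level comes to the true value is another matter. This step by the rule: -29.6 kcal/mol plus 1.3 kcal/mol comes to -28.3 kcal/mol, against -28.1 kcal/mol at B3LYP-D3(BJ)/def2-TZVP, a gap of 0.2 kcal/mol, inside the margin.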